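`C[S@:4](=[O:2])[CH2:9]/[CH:1]=[CH:7]/C1CC1`

C7-O2 forms and C9-S4 breaks in the reaction as drawn: `C[S@:4](=[O:2])[CH2:9]/[CH:1]=[CH:7]/C1CC1>>C[S:4][O:2][C@@H:7](C1CC1)[CH:1]=[CH2:9]`. As drawn, from left to right, this step is a [2,3]-sigmatropic rearrangement of an allylic sulfoxide or selenoxide (the Mislow-Evans type). The reactant is a sulfoxide: S4 carries a methyl group, O2 and the methylene carbon C9, and it is the stereocentre. C9 is joined to C1, and a trans double bond links C1 to C7, which bears a cyclopropyl ring. C1-C9 rises to a double bond. C7-C1 drops to a single bond, and S4-O2 drops to a single bond. At the saddle point the reacting atoms form a ring of five atoms. The product is a sulfenate ester: O2 links the methyl-bearing sulfur S4 to C7, the new stereocentre, and C1 and C9 make up a terminal vinyl group on C7. Each barrier stands above the reactant at its lowest located minimum; a solvent model enters by single points alone, on the geometries optimised in the gas phase; the level is B3LYP-D3(BJ)/def2-SVP throughout, and the kind of energy is electronic. In the gas phase this step's barrier is 12.5 kcal/mol; in a conductor-like polarizable continuum model of toluene it is 14.2 kcal/mol, a shift of +1.7 kcal/mol with the change of medium. Taking the 157 counted steps of the class together, a median shift of +1.5 kcal/mol is found, and a span of +1.0 kcal/mol to +1.8 kcal/mol for eight of ten; this step belongs to those counted and lies within that span. Should a further step of the class come up, the barrier in the conductor-like model of toluene is estimated as the one in the gas phase plus 1.5 kcal/mol; the margin on that is 0.5 kcal/mol, the span's greatest distance from the median; no error of a continuum model is in that margin, only the spread of the shift. Taking this step as the case, 12.5 kcal/mol plus 1.5 kcal/mol is 14.0 kcal/mol; in the conductor-like model of toluene the calculation finds 14.2 kcal/mol; the gap, 0.2 kcal/mol, lies inside the margin; without the 1.5 kcal/mol of the rule the gap is 1.7 kcal/mol. B3LYP-D3(BJ)/def2-SVP puts this step's gas-phase barrier too low: on the same geometries ωB97M-V/def2-TZVP gives 26.0 kcal/mol.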